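`C[C:3]#[N+:4][C-:2](C#N)[CH:5]=[C:1](C)[CH3:6]`

Today you have one bond to make and one to break: H6-C3 forms and H6-C6 breaks, in the step `C[C:3]#[N+:4][C-:2](C#N)[CH:5]=[C:1](C)[CH3:6]>>C/[CH:3]=[N:4]/[C:2](C#N)=[CH:5]\[C:1](C)=[CH2:6]`. The step drawn here, read from left to right, is a [1,6] shift of hydrogen from a methyl group, cis to the dipole on the far carbon of the vinyl group, to the nitrile carbon of a C-vinyl nitrile ylide, giving a 2-azatriene.

Read the left side of the arrow with me. C3 carries a methyl group and is triply bonded to N4. N4 bears the formal plus charge and is joined to C2. C2 bears the formal minus charge and the cyano group. From C2 you go to C5, and C5 is double-bonded to C1. C1 carries two methyl groups, and one of them is C6, with H6 among its three hydrogens. Trace the chain now: C6, C1, C5, C2, N4, C3. H6 has to travel from one end of that chain to the other.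

Now the right side of the arrow. C6 has become a methylene end, and C3 carries the former H6. C6-C1 rises to a double bond, C5-C2 rises to a double bond, and C1-C5 drops to a single bond. N4-C3 is drawn triple on the left and double on the right. You will find neither N4 nor C2 with a formal charge on this side. The cyano group on C2, the methyl group on C3 and the remaining methyl group on C1 stay where they were.

Two conventions come next, and you need both for the numbers. What follows is electronic energy at B3LYP-D3(BJ)/def2-SVP in the gas phase, with each barrier counted from the minimum at the reactant end of the path, wherever nothing else is named. By bond order is meant the Wiberg bond order in the IAO basis. The path has a single stage.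

Keep your eye on H6, with H6-C3 and H6-C6 on either side of it. At 50% of the stretch of the path in which the bonds change, the electronic energy at B3LYP-D3(BJ)/def2-SVP in the gas phase is 11.4 kcal/mol above the minimum at the reactant end of the path, with H6-C3 at 1.46 Å (bond order 0.34), H6-C6 at 1.26 Å (0.59).

Where does the transition state lie? The transition state comes at 52% of the stretch of the path in which the bonds change.

How high is the climb to it? The calculation finds a barrier of 11.5 kcal/mol in electronic energy above the minimum at the reactant end of the path at B3LYP-D3(BJ)/def2-SVP in the gas phase. Beside it stands a barrier of 14.5 kcal/mol in electronic energy above the minimum at the reactant end of the path at ωB97M-V/def2-TZVP//B3LYP-D3(BJ)/def2-SVP in the gas phase.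

And how far have H6-C3 and H6-C6 gone in bond order at that saddle point? At the transition state the two forming and breaking bonds stand, on average, at 44% of their change in bond order; under 40% counts as early and over 60% as late, so it is central; the per cent of the stretch measures something else, the place on the way.

Now turn to H6-C3 and H6-C6 once more, on the far side of the saddle point. At 73% of the stretch of the path in which the bonds change, the electronic energy at B3LYP-D3(BJ)/def2-SVP in the gas phase is 2.8 kcal/mol above the minimum at the reactant end of the path, with H6-C3 at 1.13 Å (bond order 0.78), H6-C6 at 1.70 Å (0.13). From the point at 73% of that stretch the energy has 24.2 kcal/mol yet to fall to the minimum at the product end of the path. For the step as a whole, the calculation gives a -21.4 kcal/mol reaction energy in electronic energy between the minima at the two ends of the path at B3LYP-D3(BJ)/def2-SVP in the gas phase.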